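How far along its path does the saddle point of this step lie, and is that where the others of its kind stand?

Let us begin at the reactant end of the path, where no bond has started to change and the molecule is one open chain with no ring anywhere in it. Drawn with labels on the reacting atoms, the whole step is `CN(C)/[CH:1]=[CH:3]/COC/[CH:9]=[CH:8]/[CH:7]=[CH2:6]>>CN(C)[C@@H:1]1[CH2:6][CH:7]=[CH:8][C@@H:9]2COC[C@H:3]21`. The step drawn here, read from left to right, is an intramolecular Diels-Alder reaction.

Walk along the chain from one end. A dimethylamino group sits on C1, and C1 is doubly bonded to C3. C3 carries a methylene group, that methylene is joined to an ether oxygen, and a second methylene on the other side of the oxygen is joined to C9. C9 is doubly bonded to C8, C8 is singly bonded to C7, and C7 is doubly bonded to C6, a methylene end that carries no substituent. The chain therefore holds three carbon-carbon double bonds, and a link of three atoms runs between C3 and C9.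

Now compare the product with that chain. Two new bonds appear, and no bond breaks outright. C6-C1 forms, joining the methylene end to the carbon that bears the nitrogen group. C9-C3 forms, joining the two carbons that carry the ether link. C1-C3 drops to a single bond. C6-C7 drops to a single bond, and C8-C9 drops to a single bond as well. C7-C8 rises to a double bond.

Count the rings in the product. C1, C3, C9, C8, C7 and C6 make up a six-membered carbon ring, and its one double bond lies between C7 and C8. C3, the two methylene groups, the oxygen and C9 make up a five-membered ring, and the two rings share C9-C3. In the product C1 still holds the dimethylamino group, now with bonds to C3 and C6, and C6 has become a ring methylene. C1, C3 and C9 are drawn with defined configuration.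

A bond's progress is the share made of its change in Wiberg bond order from end to end of the path; the energies, electronic, in the gas phase, at B3LYP-D3(BJ)/def2-SVP, count from the minimum at the reactant end of the path. 22.0 kcal/mol is the barrier, -27.6 kcal/mol the reaction energy. At the saddle point C6-C1 measures 2.95 Å (bond order 0.20) and C9-C3 measures 1.85 Å (bond order 0.59). The 166 steps of its class, computed alike, have a median of 35% for how far the two forming bonds have come at the saddle point, and eight of ten lie between 33% and 38%; here it is 40% on the mean: this step lies over the upper end of that span. Halved at the median of their reaction energies, -36.3 kcal/mol, these steps show a median of 34% at the saddle points of the more downhill half and of 37% in the other half: in this class the bonds have come less far at the saddle points of the more downhill steps; this step is of the less downhill half. Its class beside two others computed alike, in the order of their median reaction energies; each gives that median and the median of how far the bonds have come at the saddle points: this step's class, 166 steps: -36.3 kcal/mol, 35%; a Claisen-type [3,3]-sigmatropic rearrangement of an allyl vinyl or allyl aryl ether, sulfide or amine, 2,117 steps: -16.3 kcal/mol, 44%; a loss of dinitrogen from a 2,5-disubstituted tetrazole to a nitrile imine, 74 steps: +20.4 kcal/mol, 68%. On a next step of this step's class allow for 3 points to either side of the class's median: eight of ten or more of its steps lie within that; less far the more downhill that next step is.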